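On seeing the two structures, the forecaster thought of a cycloaddition in which a four-carbon unit of the ring would meet the triple bond of the second molecule. The drawn structures fix the frame. Partner A is `O=c1o[cH:6][cH:2][cH:1][c:5]1C(F)(F)F`, which bears C1, C2, C5 and C6, and partner B is `C[C:7]#[C:8]C=O`, which bears C7 and C8. In partner A, C5 carries the trifluoromethyl group and stands beside the ring carbonyl carbon, while C6 stands beside the ring oxygen. In partner B, C8 carries the formyl group and C7 carries the methyl group. In the product `C[C:7]1=[C:8](C=O)[C@:5]2(C(F)(F)F)[CH:1]=[CH:2][C@H:6]1OC2=O` C5 is joined to C8 and C6 to C7, so a bridged bicyclic lactone results.

The forecaster reasoned, mistakenly, that the ring oxygen should feed electron density to C6 and make it the nucleophilic end of the four-carbon unit; in fact that donation goes to C2 and C5, and C6 is the electrophilic end. It reasoned that the trifluoromethyl group would draw density away from C5 and leave that end sluggish. On the alkyne, the forecaster argued that the carbon remote from the formyl group, C7, should be the one that a nucleophile attacks. From this pairing the forecaster expected C6-C7 to be the tighter contact at the transition state, and it expected C5-C8 to be still long there.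

For the barrier, the forecaster thought that two costs would count against the reaction. The ring was expected to give up its delocalisation, and the triple bond was expected to resist bending. The forecaster reasoned that the formyl group would bring down the empty orbital of the alkyne and so help. It judged that these effects would offset one another, with a deactivated four-carbon unit set against an activated alkyne.

As to the look of the transition state, the forecaster reasoned that one bond would be fairly formed and the other hardly started. It concluded that the overall degree of bond formation should be intermediate, so that the saddle point would be central.

The geometry comes before the energies. The optimised saddle point has C5-C8 at 2.47 Å at the transition state; at the far end of the path stands C5-C8 at 1.55 Å at the product end of the path. On this contact, the blind forecast of 2.60 Å for C5-C8 at the transition state is 0.13 Å longer than the calculated value and counts as a hit. The other new bond joins the carbon beside the ring oxygen to the methyl-bearing carbon of the alkyne. The calculation finds C6-C7 at 2.03 Å, and the finished bond appears as C6-C7 at 1.53 Å at the product end of the path. The blind forecast of 2.15 Å for C6-C7 at the transition state is 0.12 Å longer than the calculated value and counts as a hit. Set side by side, C6-C7 at the transition state, 2.03 Å, is shorter than C5-C8, 2.47 Å.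

The height of the saddle point is the next question, and it needs a convention: barriers are counted from the complex of the two partners; unless something else is named they are given in electronic energy, in the gas phase, at ωB97X-D/def2-TZVP//B3LYP-D3(BJ)/def2-SVP. Splitting the transition structure into its two halves shows what each molecule pays to reach its shape there: the electronic distortion energy of partner A at B3LYP-D3(BJ)/def2-SVP in the gas phase, 20.7 kcal/mol, is larger than that of partner B, 16.9 kcal/mol. Against these costs stands an electronic interaction energy of -18.1 kcal/mol between the two distorted partners at the transition state at B3LYP-D3(BJ)/def2-SVP in the gas phase. Counted from the free reactants, the same level yields a 19.6 kcal/mol barrier in electronic energy above the separated molecules at B3LYP-D3(BJ)/def2-SVP in the gas phase. The frontier orbitals of the two molecules are a further item, and here the gap from the HOMO of partner B to the LUMO of partner A at B3LYP-D3(BJ)/def2-SVP, 4.9 eV, is smaller than the gap from the HOMO of partner A to the LUMO of partner B at B3LYP-D3(BJ)/def2-SVP, 5.4 eV. From the encounter complex the climb comes out as a 34.7 kcal/mol barrier in electronic energy above the complex of the two partners at ωB97X-D/def2-TZVP//B3LYP-D3(BJ)/def2-SVP in the gas phase. For this quantity, the blind forecast of 24.0 kcal/mol for the barrier in electronic energy above the complex of the two partners at ωB97X-D/def2-TZVP//B3LYP-D3(BJ)/def2-SVP in the gas phase lies 10.7 kcal/mol under the calculated value. Beyond the saddle point the path ends with a -26.9 kcal/mol reaction energy in electronic energy between the minima at the two ends of the path at ωB97X-D/def2-TZVP//B3LYP-D3(BJ)/def2-SVP in the gas phase.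

What remains is how far along the bond changes the saddle point lies. The terms need a definition: charges are IAO charges and bond orders are Wiberg bond orders in the IAO basis, at B3LYP-D3(BJ)/def2-SVP. Within partner A the computed values are a C5-C1 bond order of 1.40 at the transition state, a C1-C2 bond order of 1.45 and a C2-C6 bond order of 1.31. The alkyne of partner B keeps a C8-C7 bond order of 2.30. For the two new bonds, C5-C8 has covered 25% of the way to its product bond order, and C6-C7 has covered 44% of the way to its product bond order. Averaged, the two forming bonds have made 34% of their change in bond order on average. Regarding the position of the saddle point on the path, the blind forecast that the transition state would be central does not hold: the saddle point is early.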